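Start with what sits around the reacting atoms in `C#C[N:5](C)[CH2:7][NH:8][CH:6]=C>>[NH:8]=[CH2:7].C#C[N:5](C)[CH:6]=C`: N5 carries an ethynyl group and a methyl group, N8 carries one hydrogen, C7 is a methylene carbon with two hydrogens, and C6 is the inner carbon of a vinyl group, with one hydrogen of its own and a terminal methylene beside it. What changes in this step is this: a carbon-nitrogen bond forms, two carbon-nitrogen bonds break and a carbon-nitrogen single bond becomes a double bond; the class of this step holds steps that start from one molecule, taken from a public data set and computed anew, that share one pattern of such changes with it. For the class it counts which bonds change and which of them share an atom, nothing else in the molecule; no member has more than 10 non-hydrogen atoms.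

What are you looking at in the reactant? You have one open-chain molecule, `C#C[N:5](C)[CH2:7][NH:8][CH:6]=C`, in which C7 bridges N5, a nitrogen with three carbon neighbours, and N8, a nitrogen with two carbon neighbours, one of them C6. Which bonds are in play? The N8-C6 bond breaks and the C7-N5 bond breaks, while the N5-C6 bond forms. And C7-N8? It rises to a double bond. What shape do the reacting atoms take at the saddle point? There, N5, C7, N8 and C6 form a ring of four atoms. What do you get at the end? Two molecules: the imine `[CH2:7]=[NH:8]`, with its new double bond between C7 and N8, and `C#C[N:5](C)[CH:6]=C`, in which N5 now bears the vinyl group through its new bond to C6.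

Gas phase, electronic energies, barriers from the minimum at the reactant end of the path; the geometries come from B3LYP-D3(BJ)/def2-SVP. At B3LYP/def2-SVP this step's barrier is 90.2 kcal/mol, at B3LYP-D3(BJ)/def2-SVP 88.1 kcal/mol: a move by -2.1 kcal/mol. The class's own record, 162 steps computed alike: a median move of -0.7 kcal/mol, eight of ten from -1.6 kcal/mol to +0.2 kcal/mol: this step lies under the lower end of that span. Here the allowance outweighs the class's median move, -0.7 kcal/mol; for a next step computed alike expect the barrier at B3LYP-D3(BJ)/def2-SVP within 0.9 kcal/mol of its barrier at B3LYP/def2-SVP plus the class's median: in the class itself that held for eight of ten or more of the steps. Left as it stands, this step's 90.2 kcal/mol at B3LYP/def2-SVP lies 2.1 kcal/mol from its barrier at B3LYP-D3(BJ)/def2-SVP; adding the median gives 89.5 kcal/mol and leaves 1.4 kcal/mol: outside the allowance. This step is itself among the 162 steps counted.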